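`C1CCC(/[CH:5]=[CH:7]\[CH2:2][O:6][C:4]#[N:9])C1>>C1CCC([C@@H:5]([N:9]=[C:4]=[O:6])[CH:7]=[CH2:2])C1`

`c1ccc(O/[CH:5]=[CH:7]\[CH2:2][O:6][C:4]#[N:9])cc1>>c1ccc(O[C@@H:5]([N:9]=[C:4]=[O:6])[CH:7]=[CH2:2])cc1`

The pair shown is made of two reactions of a single class: from left to right as drawn, a [3,3]-sigmatropic rearrangement of an allylic cyanate or thiocyanate to an isocyanate or isothiocyanate each time.

The cyclopentyl member and the phenoxy member share the same reacting atoms, C5, C7, C2, O6, C4 and N9, and each side of each reaction holds a single molecule, the two sides being isomers. On the left-hand side stands an allylic cyanate: the cyano group, made of C4 and N9, is bound through O6 to the methylene carbon C2, and C2 is joined to C7, which carries a double bond to C5. On the right-hand side stands an allylic isocyanate: C5 is a stereocentre bearing the isocyanate group through N9, and C7 and C2 make up a terminal vinyl group. The right-hand side has the new bond N9-C5, and O6-C2 is lost. C7-C5 drops to a single bond, C2-C7 rises to a double bond and C4-O6 rises to a double bond, while N9-C4, a triple bond on the left, is a double bond on the right. The one group changed is the substituent on C5: a cyclopentyl group, bound through a ring carbon, in the cyclopentyl member, and a phenoxy group, bound through its oxygen, in the phenoxy member. On both sides that group sits directly on C5, an atom whose bonds change.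

The four numbers rest on the structures optimised at B3LYP-D3(BJ)/def2-SVP; a reaction energy is, for both members, the difference between the reactant and the product, each at its lowest located minimum, left-hand side subtracted from right-hand side; two reaction energies within 1.0 kcal/mol of each other are too close to call; otherwise the more negative one is named as the lower; what is compared throughout is the electronic reaction energy in the gas phase. At B3LYP/def2-SVP the cyclopentyl member shows a reaction energy of -28.3 kcal/mol, the phenoxy member one of -27.6 kcal/mol; the two differ by 0.7 kcal/mol: too close to call. The cyclopentyl member's reaction energy at B3LYP-D3(BJ)/def2-SVP amounts to -30.2 kcal/mol, the phenoxy member's to -27.5 kcal/mol; the two differ by 2.7 kcal/mol, with the cyclopentyl member the lower. The difference, the phenoxy member's reaction energy less the cyclopentyl member's, is what a formal exchange would cost or give: the phenoxy member's reaction forwards together with the cyclopentyl member's backwards. Putting B3LYP-D3(BJ)/def2-SVP in place of B3LYP/def2-SVP shifts the cyclopentyl member's reaction energy by -1.9 kcal/mol and the phenoxy member's by +0.1 kcal/mol; that takes the difference from +0.7 kcal/mol to +2.7 kcal/mol: a change of 2.0 kcal/mol. Within the class (206 counted pairs from 148 reactions), by size, reaction energies shift by 1.0 kcal/mol in the median and differences change by 0.7 kcal/mol; eight in ten differences change by no more than 1.4 kcal/mol; a lower member is named at B3LYP/def2-SVP in 144 pairs; at B3LYP-D3(BJ)/def2-SVP that member stays lower in 125, gives way in none, and the call is too close in 19; this pair was itself counted. Looking ahead to the next pair of this class, take the difference at B3LYP-D3(BJ)/def2-SVP to be its value at B3LYP/def2-SVP: within 1.4 kcal/mol of that value eight times out of ten; of the 144 ranked pairs the ranking survives in 125; one reaction energy alone shifts by 1.0 kcal/mol in the median, more than the 0.7 kcal/mol of a difference but short of double; the 1.4 kcal/mol reflects how the differences scatter, not how accurate either level is. This pair: a change of 2.0 kcal/mol in the difference, outside the 1.4 kcal/mol that covers eight pairs in ten; and a ranking is possible at B3LYP-D3(BJ)/def2-SVP (the cyclopentyl member lower) but not at B3LYP/def2-SVP.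

How often such an estimate holds was counted on some computed cases of the class; for further cases it may hold less often.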